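Start with what hangs on the reacting atoms in `CC(=O)[N-:7]/[N+:4](C)=[N:6]/C.CS[C:3]#[C:2]C>>CS[C:3]1=[C:2](C)[N:6](C)[N:4](C)[N:7]1C(C)=O`. The left-hand molecule is a chain of three nitrogens: N7, N4 and N6. N7 at one end carries an acetyl group and the formal negative charge. N4 in the middle carries a methyl group and the formal positive charge. N6 at the other end carries a methyl group and is drawn with a double bond to N4. The right-hand molecule is an alkyne with two different ends: C3 carries a methylthio group through its sulfur, and C2 carries a methyl group. The carbonyl carbon of the acetyl group stands right next to N7, and the sulfur stands right next to C3.

The step drawn here, read from left to right, is a 1,3-dipolar cycloaddition of an azimine to an alkyne.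

Now the bookkeeping, atom by atom. The nitrogen chain offers its two ends, N6 and N7, and the alkyne offers its two carbons, C2 and C3. The labels pair them off: N6 goes to C2, the carbon with the methyl group, and N7 goes to C3, the carbon with the methylthio group. The new bond N6-C2 therefore joins two atoms that each carry a methyl group, and the new bond N7-C3 joins the acetyl-bearing nitrogen to the sulfur-bearing carbon. Two bonds form, N6-C2 and N7-C3. N6-N4 drops to a single bond. C2-C3 goes from a triple bond to a double bond as drawn. Every atom of both molecules ends up in the product, and the drawing of the product carries no formal charges.

The product is a five-membered ring of three nitrogens and two carbons. Going round it, the order is C3, C2, N6, N4, N7, and back to C3. All five positions keep the groups they came with: the methylthio group on C3, methyl groups on C2, N6 and N4, and the acetyl group on N7. The one double bond in the ring is C2-C3, and the carbonyl of the acetyl group stands outside the ring, unchanged as drawn.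

How far have N6-C2 and N7-C3 come at the saddle point?

How far a bond has come means the share that it has made of its change in Wiberg bond order between the path's two ends; energies are electronic, at B3LYP-D3(BJ)/def2-SVP, in the gas phase, counted from the complex of the two partners. 20.2 kcal/mol up to the saddle point, -52.0 kcal/mol from end to end of the path. At the saddle point N6-C2 measures 2.08 Å (bond order 0.37) and N7-C3 measures 2.24 Å (bond order 0.27). The 158 steps of its class, computed alike, have a median of 30% for how far the two forming bonds have come at the saddle point, and eight of ten lie between 28% and 32%; here it is 31% on the mean: this step lies at the upper edge of that span, within a point of its end. Of these steps the half with a reaction energy of -51.5 kcal/mol or under has its saddle points at a median of 29%, the other half at 30%: within a point of each other: in this class the two halves do not part; this step is of the more downhill half. Over 87 classes computed alike the classes' saddle points lie at a median of 27% in the most downhill third of the classes, by their median reaction energies (-107.9 kcal/mol to -31.5 kcal/mol), of 39% in the middle third and of 51% in the third at the uphill end (-9.5 kcal/mol to +39.7 kcal/mol); this step's class, at -51.5 kcal/mol, stands in the first third; for related steps textbooks know this direction, the more downhill the earlier the saddle point, as the Hammond postulate. In this step's class the bonds have come within 2 points of the class's median in eight of ten or more of the steps: so much to allow for on a next step of the class.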